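Two bonds are at stake in `CS[C:1](=[S:8])[O:3][c:9]1ccccc1-c1ccccc1Cl>>CS[C:1]([S:8][c:9]1ccccc1-c1ccccc1Cl)=[O:3]`: C9-S8 and C9-O3. On the left, C9 is a ring carbon of the biaryl, and it is bonded to O3. O3 is bonded to C1, which carries S8 as a double bond and also bears the methylthio group. On the right, C9 is bonded to S8. C9-S8 forms and C9-O3 breaks. C1-S8 drops to a single bond, and O3-C1 rises to a double bond. The methylthio group stays on C1 in the drawing.

The step drawn here, read from left to right, is a 1,3 shift of an aryl group from oxygen to sulfur in O-aryl thiono compounds.

The drawing names the bonds and gives no energy. How high is the saddle point between these two structures, what is the reaction energy, and how far do these numbers differ from one level of theory to another? The saddle point and the minima on both sides were optimised at B3LYP-D3(BJ)/def2-SVP. Every other level in this discussion is a single point on those structures.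

What follows is electronic energy at B3LYP-D3(BJ)/def2-SVP in the gas phase, with each barrier counted from the reactant at its lowest located minimum, wherever nothing else is named.

For the step as drawn, the calculation finds a barrier of 42.0 kcal/mol above the reactant at its lowest located minimum, in electronic energy at B3LYP-D3(BJ)/def2-SVP in the gas phase. The same structures carry a reaction energy that comes to -11.3 kcal/mol between the reactant and the product, each at its lowest located minimum, in electronic energy at B3LYP-D3(BJ)/def2-SVP in the gas phase.

What do the single points give? The account starts with B3LYP/def2-SVP, which keeps the basis set of the optimisation. On those geometries the result is a barrier of 41.8 kcal/mol above the reactant at its lowest located minimum, in electronic energy at B3LYP/def2-SVP//B3LYP-D3(BJ)/def2-SVP in the gas phase. It comes with a reaction energy that comes to -11.6 kcal/mol between the reactant and the product, each at its lowest located minimum, in electronic energy at B3LYP/def2-SVP//B3LYP-D3(BJ)/def2-SVP in the gas phase. With B3LYP-D3(BJ)/def2-SVP as the reference, B3LYP/def2-SVP//B3LYP-D3(BJ)/def2-SVP moves the barrier, counted from the reactant at its lowest located minimum, by no more than 0.2 kcal/mol, in electronic energy in the gas phase: the two values count as about the same.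

The next question concerns another basis set, at B3LYP/6-31G(d). Here the computed value is a barrier of 40.8 kcal/mol above the reactant at its lowest located minimum, in electronic energy at B3LYP/6-31G(d)//B3LYP-D3(BJ)/def2-SVP in the gas phase. Beside it stands a reaction energy that comes to -11.8 kcal/mol between the reactant and the product, each at its lowest located minimum, in electronic energy at B3LYP/6-31G(d)//B3LYP-D3(BJ)/def2-SVP in the gas phase. With B3LYP-D3(BJ)/def2-SVP as the reference, B3LYP/6-31G(d)//B3LYP-D3(BJ)/def2-SVP gives a barrier, counted from the reactant at its lowest located minimum, that is 1.2 kcal/mol lower, in electronic energy in the gas phase.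

That basis set stays in place for M06-2X/6-31G(d). On the same geometries the calculation returns a barrier of 46.9 kcal/mol above the reactant at its lowest located minimum, in electronic energy at M06-2X/6-31G(d)//B3LYP-D3(BJ)/def2-SVP in the gas phase. On the energy of the product, the answer is a reaction energy that comes to -10.1 kcal/mol between the reactant and the product, each at its lowest located minimum, in electronic energy at M06-2X/6-31G(d)//B3LYP-D3(BJ)/def2-SVP in the gas phase. With B3LYP-D3(BJ)/def2-SVP as the reference, M06-2X/6-31G(d)//B3LYP-D3(BJ)/def2-SVP gives a barrier, counted from the reactant at its lowest located minimum, that is 4.9 kcal/mol higher, in electronic energy in the gas phase.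

Two levels remain, and they share one basis set. What does ωB97X-D/def2-TZVP give for these structures? The calculation arrives at a barrier of 43.9 kcal/mol above the reactant at its lowest located minimum, in electronic energy at ωB97X-D/def2-TZVP//B3LYP-D3(BJ)/def2-SVP in the gas phase. Its companion figure is a reaction energy that comes to -14.0 kcal/mol between the reactant and the product, each at its lowest located minimum, in electronic energy at ωB97X-D/def2-TZVP//B3LYP-D3(BJ)/def2-SVP in the gas phase. With B3LYP-D3(BJ)/def2-SVP as the reference, ωB97X-D/def2-TZVP//B3LYP-D3(BJ)/def2-SVP gives a barrier, counted from the reactant at its lowest located minimum, that is 1.9 kcal/mol higher, in electronic energy in the gas phase.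

The account closes with ωB97M-V/def2-TZVP. On those same geometries the outcome is a barrier of 43.2 kcal/mol above the reactant at its lowest located minimum, in electronic energy at ωB97M-V/def2-TZVP//B3LYP-D3(BJ)/def2-SVP in the gas phase. For the step overall it has a reaction energy that comes to -13.7 kcal/mol between the reactant and the product, each at its lowest located minimum, in electronic energy at ωB97M-V/def2-TZVP//B3LYP-D3(BJ)/def2-SVP in the gas phase. With B3LYP-D3(BJ)/def2-SVP as the reference, ωB97M-V/def2-TZVP//B3LYP-D3(BJ)/def2-SVP gives a barrier, counted from the reactant at its lowest located minimum, that is 1.2 kcal/mol higher, in electronic energy in the gas phase.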